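`C[N-:4][N+:7]#[C:2]C(F)(F)F.C[CH:3]=[CH2:6]>>C[N:4]1[N:7]=[C:2](C(F)(F)F)[CH2:6][C@@H:3]1C`

`C[N-:4][N+:7]#[C:2]C(F)(F)F.C[Se][CH:3]=[CH2:6]>>C[Se][C@H:3]1[N:4](C)[N:7]=[C:2](C(F)(F)F)[CH2:6]1`

The pair shown is made of two reactions of a single class: each time, from left to right as drawn, a 1,3-dipolar cycloaddition of a nitrile imine to an alkene.

Both members start from one and the same nitrile imine, `C[N-:4][N+:7]#[C:2]C(F)(F)F`, a chain in which N4 carries a methyl group, N7 links N4 to C2, and C2 carries the trifluoromethyl group. Beside it, the left-hand side of the methyl member holds the alkene `C[CH:3]=[CH2:6]`, and that of the methylseleno member holds the alkene `C[Se][CH:3]=[CH2:6]`. Each right-hand side is a single molecule, `C[C@H:3]1[CH2:6][C:2](C(F)(F)F)=[N:7][N:4]1C` for the methyl member and `C[Se][C@@H:3]1[CH2:6][C:2](C(F)(F)F)=[N:7][N:4]1C` for the methylseleno member, with a five-membered ring of N4, N7, C2, C6 and C3. That ring contains two bonds absent from the left-hand side: C2-C6 and N4-C3. No link between two atoms is gone entirely. C6-C3 drops to a single bond, C2-N7 is drawn triple on the left and double on the right, and the formal charges on N4 and N7 are gone. The one group changed is the substituent on C3: a methyl group in the methyl member, a methylseleno group in the methylseleno member. On both sides of each reaction it sits directly on C3, an atom whose bonds change, and on the right C3 is the ring carbon bonded to N4.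

What is compared throughout is the reaction energy at B3LYP-D3(BJ)/def2-SVP in the gas phase; right-hand side less left-hand side, taken between the separate, relaxed molecules of the two sides: that is either member's reaction energy; lower means further towards the negative; at 1.0 kcal/mol or less apart, two reaction energies are too close to call; structures are not part of the comparison: reactants and products are those of B3LYP-D3(BJ)/def2-SVP, and so are the harmonic frequencies; each free energy is that of ideal gases at 1 atm and 298.15 K; where two molecules become one, the free motion of two is traded for vibration in one, and the entropy so lost puts the reaction energy in free energy above the electronic one.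

For the reaction energy in electronic energy the calculation returns -71.5 kcal/mol for the methyl member and -73.1 kcal/mol for the methylseleno member; the two differ by 1.6 kcal/mol, with the methylseleno member the lower.

The reaction energies in free energy are -51.3 kcal/mol (the methyl member) and -52.2 kcal/mol (the methylseleno member); neither is named as the lower, since 0.9 kcal/mol is too close to call.

Run the methylseleno member's reaction forwards and the methyl member's backwards, on paper: the energy of that exchange is the methylseleno member's reaction energy less the methyl member's.

The shifts from electronic energy to free energy are +20.2 kcal/mol (the methyl member) and +20.9 kcal/mol (the methylseleno member): the difference goes from -1.6 kcal/mol to -0.9 kcal/mol, a change of 0.7 kcal/mol.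

From 213 reactions of this class 178 pairs were formed and counted: this change of the kind of energy shifts a reaction energy by 19.4 kcal/mol and the difference within a pair by 0.4 kcal/mol, median sizes; in eight pairs out of ten the difference changes by at most 0.8 kcal/mol; ranking is possible in electronic energy for 123 pairs: in free energy the ranking comes out the same in 113, opposite in none, too close to call in 10; the pairs counted for the class include this pair.

If a further pair from the class is to be judged, the difference in free energy can be put equal to the one in electronic energy, a rule that is off by 0.8 kcal/mol or less eight times out of ten; of the 123 ranked pairs the ranking survives in 113; for a single reaction energy the median shift is 19.4 kcal/mol: at least twice a difference's 0.4 kcal/mol; the accuracy of the harmonic treatment is not what these counts test.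

Carried over unchanged, this pair's difference would be off by 0.7 kcal/mol, within the 0.8 kcal/mol allowed; in electronic energy the lower reaction energy belongs to the methylseleno member; in free energy the call is too close.

How often such an estimate holds was counted on some computed cases of the class; for further cases it may hold less often.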